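I start from the drawing. `C1CCCCN1[CH2:2][C:1](=[O:4])[NH:7][c:3]1cccc2[C@@H](c3ccccc3)CN(C[c:5]12)C` I begin at the methyl on the ring nitrogen. That nitrogen sits in a six-membered ring fused to a benzene ring. A phenyl group hangs from the stereocentre of that ring. I step around the benzene ring to C3, whose neighbour C5 is a fusion carbon. C3 carries N7. N7 holds H7 and C1. C1 holds O4 and C2, and C2 leads on to a piperidine nitrogen. The moving part is C1-N7. The step is a turn around the bond from carbon to nitrogen in an N-aryl amide. I will watch C3, H7, O4 and C2 around it. A neural network potential named OrbMol v2 supplied both geometries and energies.

The forecaster saw the drawing, the type of step and a note on the start, and no number. It took the start for the usual extended secondary amide, with C3 beside O4 and H7 on the same side as C2, where H7 could reach the piperidine nitrogen in a compact hydrogen bond and perhaps the ring amine near the ortho position as well. It reckoned that the end state paid for placing the aryl group beside C2: crowding against the piperidinylmethyl arm, a ring forced out of the amide plane, and a lost hydrogen bond, with H7 beside O4 giving no real compensation. It therefore put the end well above the cost in a simple anilide. At the saddle it pictured the nitrogen lone pair leaving the carbonyl and the nitrogen pyramidalising. It judged that the competition of the aryl ring for that lone pair weakened the amide resonance and lowered the barrier, while the hydrogen bond breaking on the way raised it again. It pictured the axis stretching almost to a single bond.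

Now I read the calculation. In the first minimum C3 stands on the side of O4, and in the second minimum H7 does. In the first minimum the dihedral angle O4-C1-N7-H7 is about 170°, at the saddle point 53°, in the second minimum about -5°. The torsion O4-C1-N7-C3 is about 5° in the first minimum, -63° at the transition state and about -175° in the second minimum. At the transition state both groups on N7 lean toward O4, one on each face of the carbonyl plane. I turn to the axis itself. C1-N7 goes from 1.37 Å in the first minimum to 1.46 Å at the saddle point and to 1.37 Å in the second minimum. For the axis at the saddle point the guess stood at 1.44 Å, 0.02 Å too short. In the first minimum the angle sum at N7 is 358°, at the transition state about 325°, in the second minimum 360°. The departure from flat about C3-N7 passes from about 65° in the first minimum to about 85° in the transition state and to about 80° in the second minimum. I check the bonds around the carbonyl carbon. C1-C2 passes from 1.53 Å in the first minimum to 1.51 Å at the saddle point and to 1.53 Å in the second minimum. C1-O4 is 1.21 Å in the first minimum, 1.20 Å in the transition state and 1.21 Å in the second minimum. OrbMol v2 was trained to match ωB97M-V/def2-TZVPD.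

Now the energies. Values are gas-phase electronic energy, counted from the starting minimum. The climb comes to a 15.2 kcal/mol barrier. One initial conformer lies behind the barrier. I also note 13.5 kcal/mol for the reverse step. The second minimum sits 1.7 kcal/mol above the first. For the barrier the guess stood at 17.0 kcal/mol, 1.8 kcal/mol too high. For end minus start the forecast came to 5.5 kcal/mol, 3.8 kcal/mol too high. Only one of the two paths over the top was followed.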